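Five atoms make up the ring in which the bonds change, and here on the board is the step that holds them: `C[CH:4]=[N+:1]=[N-:3].C1COC([C:8]#[CH:5])O1>>C[C@@H:4]1[N:1]=[N:3][CH:5]=[C:8]1C1OCCO1`. C4, N1 and N3 belong to `C[CH:4]=[N+:1]=[N-:3]`, while C5 and C8 belong to `[CH:5]#[C:8]C1OCCO1`. C4 carries the methyl group, and C8 carries the ring with two oxygens. Reading across the arrow, we see two new bonds: C4-C8 forms and N3-C5 forms. C4-N1 drops to a single bond, and C8-C5 is drawn triple on the left and double on the right.

As drawn, from left to right, this step is a 1,3-dipolar cycloaddition of a diazo compound to an alkyne.

Let us take the saddle point of this step and ask two things. How high is it? And how many different numbers can we quote as its barrier?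

What follows is electronic energy at ωB97M-V/def2-TZVP on geometries from B3LYP-D3(BJ)/def2-SVP in the gas phase, with each barrier counted from the complex of the two partners, wherever nothing else is named. In those terms, the calculation gives the step a 15.3 kcal/mol barrier at ωB97M-V/def2-TZVP//B3LYP-D3(BJ)/def2-SVP in the gas phase, in electronic energy, above the complex of the two partners.

Zero-point energy is our next term, and with it the step carries a 15.7 kcal/mol barrier at ωB97M-V/def2-TZVP//B3LYP-D3(BJ)/def2-SVP in the gas phase, in electronic energy with zero-point energy, above the complex of the two partners. Going from electronic energy to electronic energy with zero-point energy at B3LYP-D3(BJ)/def2-SVP in the gas phase moves the barrier, counted from the complex of the two partners, by 0.4 kcal/mol: the two values count as about the same.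

On to enthalpy. The enthalpy of activation is the enthalpy difference between the saddle point and the starting minimum, with thermal energy and the pressure-volume term counted along with the electronic and zero-point energy. For this step we write down a 14.5 kcal/mol barrier at ωB97M-V/def2-TZVP//B3LYP-D3(BJ)/def2-SVP in the gas phase, in enthalpy, above the complex of the two partners. Going from electronic energy to enthalpy at B3LYP-D3(BJ)/def2-SVP in the gas phase moves the barrier, counted from the complex of the two partners, by 0.8 kcal/mol: the two values count as about the same.

Free energy comes next on the board, and the harmonic treatment assigns the step a 19.0 kcal/mol barrier at ωB97M-V/def2-TZVP//B3LYP-D3(BJ)/def2-SVP in the gas phase, in free energy (harmonic, 1 atm), above the complex of the two partners. Going from electronic energy to free energy (harmonic, 1 atm) at B3LYP-D3(BJ)/def2-SVP in the gas phase raises the barrier, counted from the complex of the two partners, by 3.7 kcal/mol.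

What do we write when the low modes are treated after Grimme? Here the step has a 17.7 kcal/mol barrier at ωB97M-V/def2-TZVP//B3LYP-D3(BJ)/def2-SVP in the gas phase, in free energy (low modes after Grimme, 1 atm), above the complex of the two partners. Going from electronic energy to free energy (low modes after Grimme, 1 atm) at B3LYP-D3(BJ)/def2-SVP in the gas phase raises the barrier, counted from the complex of the two partners, by 2.4 kcal/mol.

The standard state is the remaining choice in front of us. With the harmonic treatment, we now write a 19.0 kcal/mol barrier at ωB97M-V/def2-TZVP//B3LYP-D3(BJ)/def2-SVP in the gas phase, in free energy (harmonic, 1 M), above the complex of the two partners. With the low modes after Grimme, we write a 17.7 kcal/mol barrier at ωB97M-V/def2-TZVP//B3LYP-D3(BJ)/def2-SVP in the gas phase, in free energy (low modes after Grimme, 1 M), above the complex of the two partners.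

Where does the step lead?

The step shows a -53.6 kcal/mol reaction energy at B3LYP-D3(BJ)/def2-SVP in the gas phase, in electronic energy, between the minima at the two ends of the path.

The step also shows a -57.8 kcal/mol reaction energy at ωB97M-V/def2-TZVP//B3LYP-D3(BJ)/def2-SVP in the gas phase, in electronic energy, between the minima at the two ends of the path.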